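`Clc1cccc([N:8]=[N+:3]=[N-:2])c1.N#C[C:1]#[C:6]C#N>>N#C[c:1]1[n:8](-c2cccc(Cl)c2)[n:3][n:2][c:6]1C#N`

`CC[N:8]=[N+:3]=[N-:2].N#C[C:1]#[C:6]C#N>>CC[n:8]1[n:3][n:2][c:6](C#N)[c:1]1C#N`

Read from left to right, both reactions drawn here are of one class: each is a 1,3-dipolar cycloaddition of an azide to an alkyne.

The two reactions differ at one place: the group on N8 is a 3-chlorophenyl ring in the 3-chlorophenyl member and an ethyl group in the ethyl member. Each member starts from an organic azide, a chain of three nitrogens, N8, N3 and N2, with the varied group on N8, a positive formal charge on the central N3 and a negative formal charge on the terminal N2. The partner is the same alkyne in both members: its triple-bonded carbons, C1 and C6, each carry one cyano group. In both members two bonds form, N8-C1 and N2-C6, and no bond breaks as drawn. C1-C6, a triple bond in the alkyne, and N3-N2, a double bond in the azide, become bonds of the new ring. The varied group therefore stands directly on a reacting atom, N8, which gains a bond. The ethyl group is attached to N8 through its methylene carbon. The aryl ring is attached through a ring carbon, and its chlorine stands further off, meta to that carbon. Each product is a triazole, a five-membered ring of three nitrogens and two carbons. Its ring runs N8, N3, N2, C6, C1 and back to N8; the varied group remains on N8, and a cyano group stands on each of C1 and C6.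

The numbers compared are electronic energies in the gas phase; the energies at both levels rest on the geometries optimised at B3LYP-D3(BJ)/def2-SVP; a gap is called only where it is larger than 1.0 kcal/mol; the zero of both barriers is the separated molecules. At B3LYP-D3(BJ)/def2-SVP, the 3-chlorophenyl member has a barrier of 13.1 kcal/mol and the ethyl member one of 9.6 kcal/mol; the gap is 3.5 kcal/mol, and the lower barrier is the ethyl member's. The 3-chlorophenyl member comes to a barrier of 15.7 kcal/mol at B3LYP-D3(BJ)/def2-TZVP, the ethyl member to one of 12.7 kcal/mol: the two lie 3.0 kcal/mol apart, and the ethyl member has the lower barrier. From B3LYP-D3(BJ)/def2-SVP to B3LYP-D3(BJ)/def2-TZVP the 3-chlorophenyl member's barrier moves by +2.6 kcal/mol and the ethyl member's by +3.1 kcal/mol; the gap between the two, counted as the ethyl member's barrier less the 3-chlorophenyl member's, changes from -3.5 kcal/mol to -3.0 kcal/mol, by 0.5 kcal/mol. With 697 pairs of 504 reactions of this class counted, a single barrier moves by a median of 3.9 kcal/mol, the gap of a pair by a median of 0.3 kcal/mol, signs left aside; eight of ten gaps stay within 0.7 kcal/mol; of the 370 pairs with a called gap at B3LYP-D3(BJ)/def2-SVP the order is the same at B3LYP-D3(BJ)/def2-TZVP for 296, the other way round for 1 and too close to call for 73; this pair is among those counted. When a further pair of the class is taken up, take the gap at B3LYP-D3(BJ)/def2-SVP as the estimate of the gap at B3LYP-D3(BJ)/def2-TZVP, usually to within 0.7 kcal/mol; a single barrier is another matter: its median move, 3.9 kcal/mol, is at least twice the gap's, 0.3 kcal/mol; how true either level is lies outside these numbers. The gap of this pair moves by 0.5 kcal/mol, which lies within the 0.7 kcal/mol that covers eight cases of ten; the ethyl member has the lower barrier at B3LYP-D3(BJ)/def2-SVP and at B3LYP-D3(BJ)/def2-TZVP alike: the order holds.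

How often such an estimate holds was counted on some computed cases of the class; for further cases it may hold less often.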